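Where between its two ends does the transition state of the following step lie? The step as drawn is `CCC(=O)/[C:7](=[C:3](\C)[CH-:1][N+:9]#[C:10]C)[CH3:8]>>CCC(=O)[C:7](/[C:3](C)=[CH:1]\[N:9]=[CH:10]\C)=[CH2:8]`. The step drawn here, read from left to right, is a [1,6] shift of hydrogen from a methyl group, cis to the dipole on the far carbon of the vinyl group, to the nitrile carbon of a C-vinyl nitrile ylide, giving a 2-azatriene.

Reading the two structures atom by atom, one bond forms, H8-C10, and one breaks, H8-C8. C8 is the carbon of a methyl group on C7, and C7 also carries the carbonyl carbon of an ethyl ketone. C3 carries a second methyl group, C1 bears one hydrogen and joins C3 to N9, and C10 carries a third methyl group. In the drawing, C8-C7 rises to a double bond, C7-C3 drops to a single bond and C3-C1 rises to a double bond, while the triple bond between N9 and C10 of the reactant is a double bond in the product. The formal charges, negative on C1 and positive on N9, are gone in the product.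

Bond orders are Wiberg bond orders in the IAO basis and charges are IAO charges, at B3LYP-D3(BJ)/def2-SVP. The open questions concern the hydrogen and the chain that connects its two carbons. Which carbon holds H8 closer at the transition state? How far has each of its bonds travelled, and does the charge on H8 change on the way?

The bond that has to break begins as H8-C8 measuring 1.11 Å at the reactant end of the path, and the bond that has to form ends as H8-C10 measuring 1.11 Å at the product end of the path. Between these ends, H8-C8 at the transition state, 1.27 Å, is shorter than H8-C10, 1.45 Å. For the progress of each bond, H8-C10 has made 38% of its change in bond order at the transition state, and H8-C8 has made 39% of its change in bond order. At the transition state, H8-C8 and H8-C10 are about equally far along. The moving atom appears as H8 with a charge of 0.12 e at the reactant end of the path, and then as H8 with a charge of 0.12 e at the transition state.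

Along the carbon chain, the calculation places C8-C7 with a bond order of 1.22, C7-C3 with a bond order of 1.39 and C3-C1 with a bond order of 1.36. Toward the nitrile carbon stand N9-C1 with a bond order of 1.34 and N9-C10 with a bond order of 1.97. The path has a single stage, and this is an early transition state.

How high is the step, and where does it end? Unless something else is named, an energy here is an electronic energy at ωB97M-V/def2-TZVP on geometries from B3LYP-D3(BJ)/def2-SVP in the gas phase and a barrier is counted from the minimum at the reactant end of the path. The calculation gives an 11.1 kcal/mol barrier above the minimum at the reactant end of the path, in electronic energy at ωB97M-V/def2-TZVP//B3LYP-D3(BJ)/def2-SVP in the gas phase. For the whole step, the result is a -31.0 kcal/mol reaction energy between the minima at the two ends of the path, in electronic energy at ωB97M-V/def2-TZVP//B3LYP-D3(BJ)/def2-SVP in the gas phase.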